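Which bonds have to be made and broken in `C=C[N:5]=[N+:3]=[N-:8].CO[C:9]1=[CH:6]CCC1=O>>C=C[N:5]1[N:3]=[N:8][C@@:9]2(OC)C(=O)CC[C@@H:6]12`? N5-C6 and N8-C9 are the two bonds that form, and none breaks. N5-N3 drops to a single bond, and C6-C9 drops to a single bond. The step drawn here, read from left to right, is a 1,3-dipolar cycloaddition of an azide to an alkene.

How high is the climb to the saddle point? Which kind of energy does that height belong to, and from which zero is it measured? A height needs its convention before it can be read: energies are given in electronic energy at ωB97M-V/def2-TZVP//B3LYP-D3(BJ)/def2-SVP in the gas phase and a barrier is counted from the separated molecules, unless something else is named. The calculation finds a 21.9 kcal/mol barrier at ωB97M-V/def2-TZVP//B3LYP-D3(BJ)/def2-SVP in the gas phase, in electronic energy, above the separated molecules.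

What has to be known next is the effect of zero-point energy. With it the step carries a 22.6 kcal/mol barrier at ωB97M-V/def2-TZVP//B3LYP-D3(BJ)/def2-SVP in the gas phase, in electronic energy with zero-point energy, above the separated molecules. Enthalpy is the next kind to ask about. In enthalpy the step has a 22.2 kcal/mol barrier at ωB97M-V/def2-TZVP//B3LYP-D3(BJ)/def2-SVP in the gas phase, in enthalpy, above the separated molecules. Next comes free energy, where the step has a 35.4 kcal/mol barrier at ωB97M-V/def2-TZVP//B3LYP-D3(BJ)/def2-SVP in the gas phase, in free energy (harmonic, 1 atm), above the separated molecules. How much hangs on the treatment of the low modes? With low modes after Grimme the saddle point carries a 36.0 kcal/mol barrier at ωB97M-V/def2-TZVP//B3LYP-D3(BJ)/def2-SVP in the gas phase, in free energy (low modes after Grimme, 1 atm), above the separated molecules.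

The standard state of a free energy for dissolved species is the reference concentration at which each species is taken to be present. Which state is meant has to be asked, then. At the molar standard the harmonic treatment brings a 33.5 kcal/mol barrier at ωB97M-V/def2-TZVP//B3LYP-D3(BJ)/def2-SVP in the gas phase, in free energy (harmonic, 1 M), above the separated molecules. At that standard the low modes after Grimme bring a 34.1 kcal/mol barrier at ωB97M-V/def2-TZVP//B3LYP-D3(BJ)/def2-SVP in the gas phase, in free energy (low modes after Grimme, 1 M), above the separated molecules.

Does the count have to start from the separated molecules? The two partners also form a complex, and a count can start there. From that complex the calculation has a 25.3 kcal/mol barrier at ωB97M-V/def2-TZVP//B3LYP-D3(BJ)/def2-SVP in the gas phase, in electronic energy, above the complex of the two partners. In free energy the same count comes to a 28.7 kcal/mol barrier at ωB97M-V/def2-TZVP//B3LYP-D3(BJ)/def2-SVP in the gas phase, in free energy (harmonic, 1 M), above the complex of the two partners. How far apart do the two zeros lie? Counted from the complex of the two partners the barrier in electronic energy at B3LYP-D3(BJ)/def2-SVP in the gas phase is 6.3 kcal/mol higher than counted from the separated molecules. Keep basis-set superposition in mind: with a double-zeta basis, partners that sit close use each other's basis functions, so the complex and the saddle point both come out a few kcal/mol too low relative to the separated molecules.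

Where does the step lead? The path shows a reaction energy of -14.9 kcal/mol at B3LYP-D3(BJ)/def2-SVP in the gas phase, in electronic energy, between the minima at the two ends of the path. The step has a reaction energy of -20.4 kcal/mol at ωB97M-V/def2-TZVP//B3LYP-D3(BJ)/def2-SVP in the gas phase, in electronic energy, between the minima at the two ends of the path.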